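Question: how does `C=C(C)N(N)C(=C)O` lose water in a single step, where on the path does the transition state lie, and how high is the barrier?

Start with the drawn structures. The labelled reaction is `C=C(C)[N:8]([C:9](=C)[OH:7])[NH2:1]>>[H]/[N:1]=[N+:8](\C(=C)C)[C-:9]=C.[OH2:7]`. N8 is the central atom and carries three groups: an isopropenyl group, the amino nitrogen N1 with its hydrogens, and the carbon C9. C9 in turn carries the hydroxyl oxygen O7 and a terminal methylene group. H1 sits on N1 and O7 sits on C9, and both N1 and C9 are bonded to N8. The reacting atoms N1, H1, O7, C9 and N8 thus close a ring of five atoms at the transition state. Three bonds change as drawn. O7-H1 forms. C9-O7 breaks. N1-H1 breaks. In the drawn products N8-N1 rises to a double bond, N8 bears a formal positive charge and C9 a formal negative charge, and water leaves as the second product.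

What would one expect from the structures alone? The forecaster reasoned that hydroxide leaving from a doubly bonded carbon is a poor leaving group and that the charge-separated product is unstable. It reasoned that the step should therefore be strongly uphill, and it expected a late transition state. On timing, the forecaster argued that the nitrogen-bound hydrogen is only weakly acidic, so that O7 should need to gather negative charge to become basic enough to take H1. It therefore expected C9-O7 to change before O7-H1, and it expected a path in two stages through one saddle point. The forecaster judged that the poor leaving group, the demanding electron flow in the ring and the unstable product should make the barrier large.

Now follow the path. Two conventions are needed: what follows is electronic energy at B3LYP-D3(BJ)/def2-SVP in the gas phase wherever nothing else is named, with each barrier counted from the minimum at the reactant end of the path, and the charges are IAO charges and the bond orders are of Wiberg's kind, in the IAO basis.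

At the reactant end of the stretch the thing to look at is the contact of H1 with O7, beside the two bonds that are to break. The calculation gives this situation: 1% into the stretch of the path in which the bonds change, the electronic energy at B3LYP-D3(BJ)/def2-SVP in the gas phase stands at 7.7 kcal/mol above the minimum at the reactant end of the path; O7-H1 is 1.89 Å long (bond order 0.04), C9-O7 is 1.42 Å long (0.99), N1-H1 is 1.02 Å long (0.88).

The next place to look is the top of the profile, with the same three bonds. There, 61% into that stretch the energy stands at 65.1 kcal/mol; O7-H1 is 1.12 Å long (bond order 0.54), C9-O7 is 2.03 Å long (0.32), N1-H1 is 1.43 Å long (0.36). This is the saddle point, and the transition state comes at 61% of the stretch of the path in which the bonds change. On its position: the blind forecast that the transition state would be late holds: judged by how far the bond changes have come, the transition state is late.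

How do the two bonds to H1 move relative to each other? The calculation finds that along the path O7-H1 and N1-H1 change together. For the carbon-oxygen bond the calculation finds that C9-O7 reaches half of its change at 51% of the stretch of the path in which the bonds change, and for the new bond to hydrogen that O7-H1 reaches half of its change at 56% of that stretch. On the sequence: the blind forecast that C9-O7 would change before O7-H1 along the path stays open: the calculation does not settle it. On the shape of the path: the forecast that the path would run in two stages does not hold: the path has a single stage.

That leaves the height. The calculation gives a 65.1 kcal/mol barrier in electronic energy above the minimum at the reactant end of the path at B3LYP-D3(BJ)/def2-SVP in the gas phase. With the second functional on the same geometries it gives a 68.5 kcal/mol barrier in electronic energy above the minimum at the reactant end of the path at ωB97M-V/def2-TZVP//B3LYP-D3(BJ)/def2-SVP in the gas phase. On the height: the blind forecast of 50.0 kcal/mol for the barrier in electronic energy above the minimum at the reactant end of the path at B3LYP-D3(BJ)/def2-SVP in the gas phase lies 15.1 kcal/mol under the calculated value.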